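`C[CH2:3][OH:6].FC(F)(F)[C:7](C1CC1)=[O:8]`

How large is the barrier of the step below at each of several levels of theory, when the same saddle point serves them all?

On one side stands an alcohol. Its carbon C3 carries a methyl group, a hydrogen, the transferring hydrogen H3 and the oxygen O6, and O6 carries H6. On the other side stands a ketone. Its carbonyl carbon C7 carries a trifluoromethyl group and a cyclopropyl group, and is double-bonded to O8. With labels on the reacting atoms, the step is drawn as `C[CH2:3][OH:6].FC(F)(F)[C:7](C1CC1)=[O:8]>>C[CH:3]=[O:6].FC(F)(F)[C@H:7](C1CC1)[OH:8]`. As drawn, from left to right, this step is an uncatalysed transfer of two hydrogens from an alcohol to a carbonyl group. Reading the two sides against each other, H3-C3 and O6-H6 break, while H3-C7 and H6-O8 form. C3-O6 rises to a double bond and C7-O8 drops to a single bond.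

The saddle point and the minima on both sides were optimised at B3LYP-D3(BJ)/def2-SVP, and each other level named below is a single point on those geometries. Two questions are open. What does each of the other levels do to the barrier, and how high is the barrier at each one?

Unless the sentence names something else, read every energy as electronic energy at B3LYP-D3(BJ)/def2-SVP in the gas phase and every barrier as measured from the separated molecules.

The shifts come first, in the order of the names: one functional after another, and within the first functional one basis set after another. The first single point has another basis set, and going from B3LYP-D3(BJ)/def2-SVP to B3LYP/6-31G(d)//B3LYP-D3(BJ)/def2-SVP, in electronic energy in the gas phase, raises the barrier, counted from the separated molecules, by 9.7 kcal/mol (this shift includes the effect of dropping the dispersion correction). In the second single point the basis set is that of the geometry's own level, and going from B3LYP-D3(BJ)/def2-SVP to B3LYP/def2-SVP//B3LYP-D3(BJ)/def2-SVP, in electronic energy in the gas phase, raises the barrier, counted from the separated molecules, by 5.9 kcal/mol. The third has yet another basis set, and going from B3LYP-D3(BJ)/def2-SVP to B3LYP-D3(BJ)/def2-TZVP//B3LYP-D3(BJ)/def2-SVP, in electronic energy in the gas phase, raises the barrier, counted from the separated molecules, by 6.9 kcal/mol. The fourth turns to a second functional, and going from B3LYP-D3(BJ)/def2-SVP to PBE0-D3(BJ)/def2-TZVP//B3LYP-D3(BJ)/def2-SVP, in electronic energy in the gas phase, raises the barrier, counted from the separated molecules, by 3.5 kcal/mol. The fifth turns to a third functional, and going from B3LYP-D3(BJ)/def2-SVP to ωB97X-D/def2-SVP//B3LYP-D3(BJ)/def2-SVP, in electronic energy in the gas phase, raises the barrier, counted from the separated molecules, by 3.4 kcal/mol.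

What, then, is the barrier itself at each of these levels? Starting from the geometry's own level and keeping the same order, the barrier in electronic energy above the separated molecules in the gas phase, always with the saddle point and the minima on both sides as optimised at B3LYP-D3(BJ)/def2-SVP, comes to 16.8 kcal/mol at B3LYP-D3(BJ)/def2-SVP, 26.5 kcal/mol at B3LYP/6-31G(d), 22.7 kcal/mol at B3LYP/def2-SVP, 23.7 kcal/mol at B3LYP-D3(BJ)/def2-TZVP, 20.3 kcal/mol at PBE0-D3(BJ)/def2-TZVP and 20.2 kcal/mol at ωB97X-D/def2-SVP.

Now the reaction energy, in the same order. The geometry's own level has a -2.6 kcal/mol reaction energy between the separate, relaxed molecules of the two sides, in electronic energy at B3LYP-D3(BJ)/def2-SVP in the gas phase. The first single point has a -0.1 kcal/mol reaction energy between the separate, relaxed molecules of the two sides, in electronic energy at B3LYP/6-31G(d)//B3LYP-D3(BJ)/def2-SVP in the gas phase. The second has a -1.9 kcal/mol reaction energy between the separate, relaxed molecules of the two sides, in electronic energy at B3LYP/def2-SVP//B3LYP-D3(BJ)/def2-SVP in the gas phase. The third has a -1.0 kcal/mol reaction energy between the separate, relaxed molecules of the two sides, in electronic energy at B3LYP-D3(BJ)/def2-TZVP//B3LYP-D3(BJ)/def2-SVP in the gas phase. The fourth has a -1.4 kcal/mol reaction energy between the separate, relaxed molecules of the two sides, in electronic energy at PBE0-D3(BJ)/def2-TZVP//B3LYP-D3(BJ)/def2-SVP in the gas phase. The fifth has a -3.0 kcal/mol reaction energy between the separate, relaxed molecules of the two sides, in electronic energy at ωB97X-D/def2-SVP//B3LYP-D3(BJ)/def2-SVP in the gas phase.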